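The bonds to be made and broken are read from the reaction as drawn: `C[C:7]#[N+:2][CH2-:6].C[N:3]=[CH2:9]>>C[C:7]1=[N:2][CH2:6][N:3](C)[CH2:9]1`. The step drawn here, read from left to right, is a 1,3-dipolar cycloaddition of a nitrile ylide to an imine. The nitrile ylide `[CH2-:6][N+:2]#[C:7]C` has a reacting chain that runs from C7 through N2 to C6, with a triple bond between C7 and N2, a formal positive charge on N2 and a formal negative charge on C6. The imine `[CH2:9]=[N:3]C` has a double bond between C9 and N3. A methyl group sits on C7 and another on N3, and C6 and C9 are methylene ends. Two bonds form: C7-C9 joins the methyl-bearing carbon of the ylide to the methylene end of the imine, and C6-N3 joins the methylene end of the ylide to the imine nitrogen. C9-N3 drops to a single bond. The triple bond of the ylide appears as a double bond on the product side, and both formal charges are gone. The product `CC1=NCN(C)C1` is a neutral five-membered ring of three carbons and two nitrogens. Everything here is at B3LYP-D3(BJ)/def2-SVP in the gas phase, the geometries and harmonic frequencies too; the class is one in which two molecules become one; for both reaction energies the reactant side's energy is taken off the product side's: a difference between the separate, relaxed molecules of the two sides; free energies are for ideal gases at 298.15 K, each species at 1 atm. This step has an electronic reaction energy of -64.6 kcal/mol; in free energy it stands at -45.7 kcal/mol: a correction of +18.9 kcal/mol. The entropy term alone comes to +14.6 kcal/mol: the product is one molecule where two moved and turned freely, and that motion is now vibration; zero-point energy and thermal enthalpy make up the other +4.3 kcal/mol of the correction. Whatever the class, over 22,021 computed steps in which two molecules become one, the largest with 28 non-hydrogen atoms, the correction has a median of +18.1 kcal/mol, and four in five lie between +16.1 kcal/mol and +19.7 kcal/mol; where no class is known, add 18.1 kcal/mol to the electronic reaction energy and keep a margin of 2.0 kcal/mol. That margin comes from the classes counted, most of them cycloadditions, and does not hold for every class: many steps that join two molecules add only about 15 kcal/mol. Set apart as this class, 45 counted steps show a median correction of +19.3 kcal/mol, with +18.7 kcal/mol to +20.1 kcal/mol for four in five; the step told here stands inside that range. For a further step of the class: add 19.3 kcal/mol to its electronic reaction energy to obtain the one in free energy; margin 0.8 kcal/mol, that range's farthest reach from its median; the two margins come from how far the corrections scatter; the error of the level itself is in neither. On this step, by the count of molecules alone, -64.6 kcal/mol plus 18.1 kcal/mol gives -46.5 kcal/mol, 0.8 kcal/mol from the computed -45.7 kcal/mol: inside the count's margin of 2.0 kcal/mol. The class's rule yields -64.6 kcal/mol plus 19.3 kcal/mol, that is -45.3 kcal/mol, and leaves 0.4 kcal/mol to the computed -45.7 kcal/mol: inside the class's margin of 0.8 kcal/mol; of the two the class's rule lands nearer.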